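What could a forecaster see here, and what could it not? It had the drawing of the step: `CCO[C:2]1=[CH:3][C:5](C)(C)[S:9][CH:1]=[CH:7]1>>CCO/[C:2]([CH:3]=[C:5](C)C)=[CH:7]/[CH:1]=[S:9]`. It also knew which bonds change, the level and the medium, and it had no number of the calculation: no energy, no length, no charge. So everything it could reason from lies in the drawing, and the drawing deserves a careful look.

The reactant has a six-membered ring with one sulfur atom in it. An ethoxy group sits on C2, and two methyl groups sit on C5. S9-C5 breaks. As drawn, S9-C1, C5-C3 and C2-C7 each rise to a double bond, while C3-C2 and C7-C1 each drop to a single bond. As drawn, from left to right, this step is a six-electron ring opening of a 2H-thiopyran, in which the bond from sulfur to the saturated ring carbon breaks, to an open-chain thiocarbonyl compound with a cis middle double bond.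

What can be inferred from this much? The forecaster thought the two methyl groups on C5 and the ethoxy group on C2 would ease the opening. The forecaster argued that the new carbon-sulfur double bond would be a weak pi bond beside the sigma bond and the conjugated ring that are given up. The forecaster concluded that the open chain should lie clearly uphill of the ring, and that the barrier should be correspondingly high, with a definite figure attached. The forecaster expected S9-C5 to be much weakened and strongly stretched at the transition state, and it committed to a definite length there as well. An uphill opening should have its saddle toward the product side. The forecaster reasoned that the pi rearrangement would be only partly complete at that point, and that the transition state would therefore be central.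

A sceptic wants three things settled from here: how far S9-C5 stretches, how high the barrier stands, and where the saddle sits on the path. One thing has to be known ahead of these. Does anything lie between ring and chain? The path has a single stage, and its transition state has a single imaginary frequency of 250i cm-1.

How far, then, must the ring bond to sulfur stretch to reach that point? The computed path has S9-C5 measuring 1.87 Å at the reactant end of the path and S9-C5 measuring 2.59 Å at the transition state. The forecast of 2.45 Å for S9-C5 turned out 0.14 Å too short, which counts as a hit.

What does the crossing cost? The setting, unless another is named: electronic energy, B3LYP-D3(BJ)/def2-TZVP//B3LYP-D3(BJ)/def2-SVP, the gas phase, with a barrier measured from the reactant at its lowest located minimum. The calculation places on this step a 20.3 kcal/mol barrier above the reactant at its lowest located minimum, in electronic energy at B3LYP-D3(BJ)/def2-TZVP//B3LYP-D3(BJ)/def2-SVP in the gas phase. The blind forecast of 30.0 kcal/mol for the barrier in electronic energy above the reactant at its lowest located minimum at B3LYP-D3(BJ)/def2-TZVP//B3LYP-D3(BJ)/def2-SVP in the gas phase turned out 9.7 kcal/mol too high.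

And what of the open chain itself, set against the ring? The calculation finds a reaction energy that comes to 8.5 kcal/mol between the reactant and the product, each at its lowest located minimum, in electronic energy at B3LYP-D3(BJ)/def2-TZVP//B3LYP-D3(BJ)/def2-SVP in the gas phase.

One question remains: where on the path does the saddle stand? Bond orders are Wiberg bond orders in the IAO basis and charges are IAO charges, at B3LYP-D3(BJ)/def2-SVP. The breaking bond comes with an S9-C5 bond order of 0.30 at the transition state, and S9-C5 has made 69% of its change in bond order. The bonds drawn double in the chain have an S9-C1 bond order of 1.50, a C5-C3 bond order of 1.47 and a C2-C7 bond order of 1.32. The ring's two drawn double bonds have a C3-C2 bond order of 1.29 and a C7-C1 bond order of 1.43.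

Has charge moved between the two atoms that part? The sulfur end has 0.15 e on S9 at the reactant end of the path and -0.11 e on S9 at the transition state. The carbon end has 0.00 e on C5 at the reactant end of the path and 0.13 e on C5 at the transition state.

As to the position of the saddle on the path, the blind forecast that the transition state would be central does not hold: this is a late transition state. With the geometries unchanged, a better level, ωB97M-V/def2-TZVP, gives this step a barrier of 28.4 kcal/mol and a reaction energy of +14.2 kcal/mol.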